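`CC(C)O[C:10](=[O:5])[CH:9]=[C:1]=[O:8].CO[C:7]#[CH:3]>>CO[c:7]1[o:5][c:10](OC(C)C)[cH:9][c:1](=[O:8])[cH:3]1`

`Fc1c(F)c(F)c([C:10]([CH:9]=[C:1]=[O:8])=[O:5])c(F)c1F.CO[C:7]#[CH:3]>>CO[c:7]1[o:5][c:10](-c2c(F)c(F)c(F)c(F)c2F)[cH:9][c:1](=[O:8])[cH:3]1`

The two reactions shown share their class: either one, taken from left to right as drawn, is a [4+2] cycloaddition of an alpha-oxoketene with an alkyne to a 4H-pyran-4-one.

One group separates the two drawings: the isopropoxy member carries an isopropoxy group on C10, bound through its oxygen, and the pentafluorophenyl member carries a pentafluorophenyl ring at that position, bound through a ring carbon. The left-hand side of each reaction holds two molecules. One is the alpha-oxoketene, in which C10 bears O5 and C9, and C9 continues to C1, which bears O8. The other is the alkyne, with a methoxy group on C7 and a hydrogen on C3. The right-hand side holds one molecule, a six-membered ring of C7, O5, C10, C9, C1 and C3, with O8 outside the ring on C1.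

In both members the right-hand side has two bonds that the left-hand side lacks, O5-C7 and C1-C3. No connection between atoms is gone. Among the atoms already joined, O5-C10 and C9-C1 drop to single bonds, C10-C9 rises to a double bond, and C7-C3 is a double bond where the left-hand side has a triple bond.

The changed group stands on C10 on each side, and so directly on an atom whose bonds change: on the left C10 is bonded to O5 and C9, and on the right it is the ring atom between those two.

Both reaction energies are defined alike: the difference between the separate, relaxed molecules of the two sides, with the left-hand side subtracted; structures are not part of the comparison: reactants and products are the gas-phase ones in both media; lower means more negative or less positive, and a lower member is named only where the two differ by more than 1.0 kcal/mol; the level B3LYP-D3(BJ)/def2-SVP and electronic energy are common to the four reaction energies.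

In the gas phase, -60.1 kcal/mol is computed as the reaction energy of the isopropoxy member, -75.9 kcal/mol as that of the pentafluorophenyl member; the pentafluorophenyl member's reaction energy is the lower of the two, by 15.8 kcal/mol.

Taken in a conductor-like polarizable continuum model of toluene, the reaction energy is -60.7 kcal/mol in the isopropoxy member's case and -75.7 kcal/mol in the pentafluorophenyl member's; the pentafluorophenyl member's reaction energy is the lower of the two, by 15.0 kcal/mol.

Run the pentafluorophenyl member's reaction forwards and the isopropoxy member's backwards, on paper: the energy of that exchange is the pentafluorophenyl member's reaction energy less the isopropoxy member's.

As the medium changes, the isopropoxy member's reaction energy shifts by -0.6 kcal/mol, the pentafluorophenyl member's by +0.2 kcal/mol; with its sign, the difference is -15.8 kcal/mol before and -15.0 kcal/mol after the change, 0.8 kcal/mol apart.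

For 333 pairs from 229 reactions of the class, one reaction energy shifts by 0.6 kcal/mol and a pair's difference by 0.2 kcal/mol (median sizes); in eight pairs out of ten the difference changes by 0.5 kcal/mol at most; ranking is possible in the gas phase for 217 pairs: in the conductor-like model of toluene the ranking comes out the same in 207, opposite in none, too close to call in 10; this pair is part of that count.

For one more pair from the class, the difference in the gas phase serves as the estimate in the conductor-like model of toluene, to within 0.5 kcal/mol eight times out of ten; the lower member stays the lower in 207 of 217 pairs that can be ranked; for a single reaction energy the median shift is 0.6 kcal/mol, two times the difference's 0.2 kcal/mol or more; whether the continuum model is right in itself, these counts do not say.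

This pair's own difference changes by 0.8 kcal/mol between the two settings, outside the rule's 0.5 kcal/mol; the ranking is the same both times: the pentafluorophenyl member lies lower in the gas phase and in the conductor-like model of toluene.

How often such an estimate holds was counted on some computed cases of the class; for further cases it may hold less often.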